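Question: for the step `C1C[CH2:9][N:2]1[CH:3]=[O:6]>>C1C[CH2:9][O:6][CH:3]=[N:2]1`, how high is the barrier, how long are the two bonds to C9 at the transition state, and where on the path does that transition state stand?

The forecaster pictured a ring expansion, with the four-membered ring opening at N2-C9 and O6 closing onto C9 to give a six-membered ring. The drawn reactant `[O:6]=[CH:3][N:2]1CC[CH2:9]1` has N2 in a four-membered ring with C9 and two further carbons, and N2 also carries the formyl carbon C3, which is double-bonded to O6. The drawn product `[CH:3]1=[N:2]CC[CH2:9][O:6]1` is a six-membered ring in which O6 and N2 both sit on C3 and O6 is bonded to C9. So N2-C9 breaks, O6-C9 forms, C3-N2 rises to a double bond and O6-C3 drops to a single bond. O6 and C9 stand at the two ends of a chain that runs through C3 and N2.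

The forecaster reasoned that C9 would pass from N2 to O6 through a tight ring of four atoms, partly bonded to both heteroatoms at once. It reasoned that such a transfer of a saturated carbon within a small cyclic array should be intrinsically costly. The forecaster argued that O6 could not reach the favourable backside geometry at C9. It thought that the delocalisation of the nitrogen lone pair onto the oxygen would be partly lost. C9 would also have to adopt a distorted, roughly trigonal arrangement while both partial bonds were long. The forecaster reasoned that opening the small ring should release energy and that the strong new carbon-oxygen single bond should help as well. It concluded that these gains would trim the barrier but could not remove the penalty of the four-atom geometry. The forecaster expected both partial bonds to C9 to be of comparable length at the transition state, each stretched beyond a normal single bond. It concluded that bond making and bond breaking would be about equally advanced, and that the transition state would be central.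

Now the answer from the calculation. The level is M06-2X/def2-TZVP//B3LYP-D3(BJ)/def2-SVP in the gas phase and the energies are given in electronic energy, unless something else is named; a barrier is counted from the minimum at the reactant end of the path. The climb to the saddle point comes out as a barrier of 78.0 kcal/mol in electronic energy above the minimum at the reactant end of the path at M06-2X/def2-TZVP//B3LYP-D3(BJ)/def2-SVP in the gas phase. The blind forecast of 44.0 kcal/mol for the barrier in electronic energy above the minimum at the reactant end of the path at M06-2X/def2-TZVP//B3LYP-D3(BJ)/def2-SVP in the gas phase was 34.0 kcal/mol too low. The step as a whole comes to a reaction energy of -7.3 kcal/mol in electronic energy between the minima at the two ends of the path at M06-2X/def2-TZVP//B3LYP-D3(BJ)/def2-SVP in the gas phase.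

Along the path the bonds change in one stage. The saddle point has a single imaginary frequency of 641i cm-1. Of the stretching of the two forming and breaking bonds in the imaginary mode, O6-C9 makes up 44%, and of the stretching of the two forming and breaking bonds in the imaginary mode, N2-C9 makes up 56%.

The lengths come next. The path begins with an N2-C9 distance of 1.46 Å at the reactant end of the path, and the saddle point has an N2-C9 distance of 2.21 Å at the transition state. The forecast of 2.05 Å for N2-C9 was 0.16 Å too short. On the oxygen side the optimised structure has an O6-C9 distance of 2.18 Å. The forecast of 2.05 Å for O6-C9 was 0.13 Å too short, which counts as a hit. The closing stretch of the path ends in an O6-C9 distance of 1.43 Å at the product end of the path.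

For the bonding itself, by bond order is meant the Wiberg bond order in the IAO basis, by charge the IAO charge, at B3LYP-D3(BJ)/def2-SVP. The departing nitrogen carries -0.18 e on N2 at the reactant end of the path and then -0.39 e on N2 at the transition state. The carbon in transit carries -0.13 e on C9 at the reactant end of the path and then -0.09 e on C9 at the transition state. The oxygen carries -0.47 e on O6 at the reactant end of the path and then -0.43 e on O6 at the transition state. Around C9 the saddle point shows an O6-C9 bond order of 0.32 and an N2-C9 bond order of 0.46. The two bonds to C3 show a C3-N2 bond order of 1.43 and an O6-C3 bond order of 1.54. O6-C9 has made 34% of its change in bond order, and N2-C9 has made 53% of its change in bond order. On average the two forming and breaking bonds stand at 44% of their change in bond order, with a synchronicity of 0.78 at the transition state. Position on the path comes last: the blind forecast that the transition state would be central holds: the saddle point is central.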